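The forecaster's first thought went to the radical and the ring in `c1[c:5]([cH:2][cH:9]cc1[C@H](O)CNCc1ccc(-c2ccccc2)cc1)O.[CH3:8]>>O[C:5]1[C@H:2]([CH:9]C=C([C@H](O)CNCc2ccc(-c3ccccc3)cc2)C=1)[CH3:8]`. In kind, the step is an attack of a small carbon radical on a ring carbon of a six-membered aromatic ring. In the substrate, C2 is a ring carbon bearing one hydrogen and bonded to C5 and C9, C5 carries the hydroxyl group, and C8 is the carbon of the methyl radical.

The forecaster reasoned that C2 would turn tetrahedral and that the ring would become a radical with its spin spread over the five remaining carbons. The forecaster argued that the hydroxyl group on C5 would raise the ring's highest occupied level and make C2 slightly more reactive. It also reasoned that C5 would carry spin in the adduct, so that the oxygen lone pair could stabilise the developing radical. The forecaster judged this effect to be small because it assumed the methyl radical to be nearly neutral in polarity. The forecaster assumed that the side chain would be too remote from C2 to exert more than a weak inductive influence. The forecaster reasoned from the barriers of methyl additions to benzene-type rings, and it expected a barrier slightly beneath them here. The forecaster judged the reaction to be moderately exothermic, so it expected a transition state early to intermediate with the ring largely intact. It expected the forming bond in such a transition state to be long.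

For what follows, counting starts at the separate molecules, in gas-phase electronic energy. The neural network potential OrbMol v2 provided energies and structures.

In the drawing of the reactant, C2-C9 and C5-C2 belong to the aromatic ring; in the drawing of the product both are single bonds and C2-C8 is a new bond. The calculation gives C2-C9 measuring 1.39 Å in the path's first minimum and C5-C2 at 1.39 Å at the path's start. The next picture shows C2-C9 measuring 1.41 Å at the transition state, C5-C2 at 1.42 Å in the transition structure and, for the forming bond, C2-C8 at 2.18 Å in the transition structure. The guess of 2.28 Å for C2-C8 came out 0.10 Å too long. The third picture has C2-C9 of length 1.50 Å at the product end, C5-C2 at 1.50 Å at the product end of the path and C2-C8 at 1.54 Å at the path's end.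

Now the energies. The balance of the whole step is a reaction energy of -18.0 kcal/mol, between the separate, relaxed molecules of the two sides. The addition of the methyl radical to C2 carries a 7.2 kcal/mol barrier. The blind guess of 8.5 kcal/mol for the barrier was 1.3 kcal/mol too high. The path was traced from a single initial conformer. The potential approximates ωB97M-V with def2-TZVPD. A correction fitted to DFT on similar steps raised the energy of the separated reactants by four tenths of a kcal/mol.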